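The forecaster could see the drawn structures and the bonds that change, and could see none of the calculated numbers. The reaction as drawn is `c1ccccc1C(N1C[C@H]2CN(C[C@H]2C1)C(C(=O)c1c2c(OC)cn[c:6](c2[nH]c1)[Cl:4])=O)=O.C[NH:1]C>>O=C(N1C[C@@H]2[C@H](C1)CN(C2)C(c1ccccc1)=O)C(=O)c1c[nH]c2[c:6]([NH+:1](C)C)ncc(c12)OC.[Cl-:4]`. As drawn, the step is an attack by a neutral amine at a heteroaryl carbon that carries chlorine.

On the left, C6 carries Cl4, and N1 of the dimethylamine carries one hydrogen. On the right, N1 sits on C6 with its hydrogen and its two methyl groups, and Cl4 stands alone as chloride. C6-N1 forms and C6-Cl4 breaks. A neutral pair gives a cation and an anion.

The forecaster reasoned that this step would separate charge, and that nothing in the gas phase would ease the separation. The ring nitrogen next to C6 should help by taking up negative charge. The forecaster judged the ring a rather poor electrophile, since the methoxy group and the fused pyrrole would donate into it. The forecaster thought the pyrrole hydrogen and the amine hydrogen could make weak contacts with the departing chloride, which would offset part of the cost. These contacts were expected to fall short of making the step easy. For the geometry, the forecaster reasoned that the new bond must be largely formed before chloride could leave, since the ring could not hold much charge without it. It expected a fairly short C6-N1 distance and a clearly stretched C6-Cl4 bond.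

Now for what the calculation gives. OrbMol v2 (a neural network potential) gave both energies and geometries. As for the energies, barriers start from the complex of both partners, as gas-phase electronic energy. The step as drawn carries a -3.2 kcal/mol reaction energy, between the path's two minima, where the products remain together as an ion pair. The step comes out with a barrier of 34.1 kcal/mol, and the blind forecast of 36.0 kcal/mol for the barrier turned out 1.9 kcal/mol too high. The barrier counts from one arrangement and conformer of the partners, and a lower one may exist.

Next come the two changing bonds. GFN2-xTB gave charges and Wiberg bond orders. Of these two bonds, the calculation returns C6-N1 with a bond order of 0.52 in the transition state and C6-Cl4 with a bond order of 0.68.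

For the new bond, the computed structure shows a C6-N1 separation of 1.77 Å at the transition state, and the forecast of 1.70 Å for C6-N1 turned out 0.07 Å too short. The cation on the product side has C6-N1 at 1.47 Å at the product end of the path.

The bond to chlorine enters with a C6-Cl4 separation of 1.74 Å at the reactant end of the path. Against that stands C6-Cl4 at 2.00 Å in the transition state, and the guess of 2.30 Å for C6-Cl4 was 0.30 Å too long. The potential aims to copy ωB97M-V in def2-TZVPD. The energy of the saddle point was lowered by three tenths of a kcal/mol, to agree with DFT on like steps.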